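`[BH3-:1][NH3+:9].FC(F)(F)[C:2](C1CC1)=[O:4]`

One group separates the two ketones: the group on C2 is cyclopropyl in `[O:4]=[C:2](C1CC1)C(F)(F)F` and 3-methoxyphenyl in `COc1cccc([C:2](=[O:4])C(F)(F)F)c1`. The trifluoromethyl group stays on C2 in both, and both meet the same partner, `[BH3-][NH3+]`. The cyclopropyl case, drawn in full, is `[BH3-:1][NH3+:9].FC(F)(F)[C:2](C1CC1)=[O:4]>>[BH2:1][NH2:9].FC(F)(F)[C@H:2](C1CC1)[OH:4]`.

The varied group sits directly on a reacting atom. C2 takes H1 from B1, and O4 takes H9 from N9: H1-C2 and H9-O4 form, B1-H1 and H9-N9 break, and C2-O4 drops to a single bond.

What does the exchange of the group do to the barrier? Unless something else is named, an energy here is an electronic energy at ωB97M-V/def2-TZVP on geometries from B3LYP-D3(BJ)/def2-SVP in the gas phase, and a barrier is counted from the separated molecules. In the calculation, from the 3-methoxyphenyl member to the cyclopropyl member the barrier in electronic energy above the separated molecules at ωB97M-V/def2-TZVP//B3LYP-D3(BJ)/def2-SVP in the gas phase goes down by 1.1 kcal/mol, from 2.9 kcal/mol to 1.8 kcal/mol.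

How far has each bond come at each transition state? By bond order is meant the Wiberg bond order in the IAO basis, by charge the IAO charge, at B3LYP-D3(BJ)/def2-SVP.

The question starts at the carbon that bears the varied group. How does H1-C2, the new bond there, stand against H9-N9? H1-C2 is further along than H9-N9 at the transition state of the cyclopropyl member, and H1-C2 is further along than H9-N9 at the transition state of the 3-methoxyphenyl member.

H1 arrives from boron. How does B1-H1 stand against the two bonds at H9? At the transition state of the cyclopropyl member, B1-H1 is further along than H9-O4, and at the transition state of the cyclopropyl member, H9-N9 is less advanced than B1-H1. The computed structure of the other member gives this: B1-H1 is further along than H9-O4 at the transition state of the 3-methoxyphenyl member, and at the transition state of the 3-methoxyphenyl member, H9-N9 is less advanced than B1-H1.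

That leaves H9 itself, passing from N9 to O4. How do its two bonds stand against each other? At the transition state of the cyclopropyl member, H9-O4 and H9-N9 are about equally far along, and at the transition state of the 3-methoxyphenyl member, H9-O4 and H9-N9 are about equally far along.

Where on the path does the saddle point stand? The transition state is early in both members.

Do the two members part in the progress of these bonds, or in the charges on the reacting atoms? The two members are about the same in the share of its change in bond order that H9-O4 has made, the share of its change in bond order that H1-C2 has made, the share of its change in bond order that H9-N9 has made, the share of its change in bond order that B1-H1 has made, the charge on H9, the charge on N9, the charge on B1, the charge on H1, the charge on C2 and the charge on O4, all at the transition state.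

What of the method that supplied the geometries? The barrier in electronic energy above the separated molecules at B3LYP-D3(BJ)/def2-SVP in the gas phase for the 3-methoxyphenyl member, -3.0 kcal/mol, is higher than that for the cyclopropyl member, -4.6 kcal/mol.

Where does the step end? The products are `BN` with `O[C@@H](C1CC1)C(F)(F)F` in one case and `COc1cccc([C@H](O)C(F)(F)F)c1` in the other. For the energy of the whole step, the reaction energy in electronic energy between the separate, relaxed molecules of the two sides at ωB97M-V/def2-TZVP//B3LYP-D3(BJ)/def2-SVP in the gas phase for the cyclopropyl member, -25.4 kcal/mol, is higher than that for the 3-methoxyphenyl member, -26.6 kcal/mol.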